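The forecaster pictured a double hydrogen transfer in a six-membered cycle: one molecule would give up two hydrogens at once across the nitrogen-nitrogen double bond of the other. Partner A is `C=[CH:7][NH2:8]`, which bears H8, H7, C7 and N8, and partner B is `[H]/[N:4]=[N:3]/N=C`, which bears N3 and N4. In partner A, C7 carries H7 and a methylene end, and N8 carries H8 and one further hydrogen. In partner B, N4 carries a hydrogen, and N3 is joined to a further nitrogen that ends in a methylene group. The drawings show that C7-H7 and N8-H8 break while H7-N3 and H8-N4 form. N8-C7 rises to a double bond and N3-N4 drops to a single bond, and the reacting atoms make a ring of six atoms.

The forecaster reasoned that partner A would end as a cumulated system less stable than the starting molecule. It reasoned that partner B would trade its double bond for a weak nitrogen-nitrogen single bond. The forecaster concluded that the step should be uphill overall. It then guessed a barrier from that uphill balance and from the C7-H7 bond that must be broken at a vinylic carbon. The forecaster argued that an uphill step should put the transition state on the product side, with the new bonds fairly well formed and the old ones well stretched. The forecaster concluded that the position would be late. It expected H8-N4 to be somewhat shorter than N8-H8 at that point.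

The calculated surface can now be taken in the order of these questions. What follows is electronic energy at ωB97M-V/def2-TZVP on geometries from B3LYP-D3(BJ)/def2-SVP in the gas phase wherever nothing else is named, with each barrier counted from the separated molecules. The saddle point carries a single imaginary frequency of 1665i cm-1, and along the path the bonds change in one stage. The next matter is how the climb divides between the two molecules. The 56.6 kcal/mol of electronic energy to distort partner A, the 10.4 kcal/mol of electronic energy to distort partner B and the electronic interaction energy of -25.7 kcal/mol between them add up to the barrier of 41.3 kcal/mol in electronic energy above the separated molecules at B3LYP-D3(BJ)/def2-SVP in the gas phase. The height of the step itself is a barrier of 53.2 kcal/mol in electronic energy above the separated molecules at ωB97M-V/def2-TZVP//B3LYP-D3(BJ)/def2-SVP in the gas phase. The blind forecast of 40.0 kcal/mol for the barrier in electronic energy above the separated molecules at ωB97M-V/def2-TZVP//B3LYP-D3(BJ)/def2-SVP in the gas phase lies 13.2 kcal/mol under the calculated value. Between the two ends of the step lies a reaction energy of 8.0 kcal/mol in electronic energy between the separate, relaxed molecules of the two sides at ωB97M-V/def2-TZVP//B3LYP-D3(BJ)/def2-SVP in the gas phase.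

The geometry of the saddle point comes next, beginning with the hydrogen that travels between the two nitrogens. The bond forming to it has H8-N4 at 1.02 Å at the product end of the path and H8-N4 at 1.30 Å at the transition state. The forecast of 1.20 Å for H8-N4 is 0.10 Å shorter than the calculated value and counts as a hit. The bond being broken on the same hydrogen runs through N8-H8 at 1.02 Å at the reactant end of the path and N8-H8 at 1.26 Å at the transition state. The forecast of 1.30 Å for N8-H8 is 0.04 Å longer than the calculated value and counts as a hit. The transfer of the other hydrogen has C7-H7 at 1.39 Å and H7-N3 at 1.23 Å.

The electronic state of these bonds needs its own convention: charges are IAO charges and bond orders are Wiberg bond orders in the IAO basis, at B3LYP-D3(BJ)/def2-SVP. Charge moves between the molecules as well. Partner A has given up 0.23 e of charge at the transition state, and partner B has taken up 0.23 e of charge at the transition state. The two bonds between heavy atoms stand at an N8-C7 bond order of 1.47 at the transition state and an N3-N4 bond order of 1.31. For the transfer of H7, C7-H7 has covered 61% of the way to its product bond order, and H7-N3 has covered 60% of the way to its product bond order. For the transfer of H8, H8-N4 has covered 46% of the way to its product bond order, and N8-H8 has covered 45% of the way to its product bond order. C7-H7 is further along than N8-H8 at the transition state. The four forming and breaking bonds have made 53% of their change in bond order on average at the transition state. The blind forecast that the transition state would be late does not hold: the saddle point is central.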